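I start with the drawing: `O=C1CC[N+:2](=[CH2:7])[N-:1]1.C=CC[CH:6]=[CH2:8]>>C=CC[C@@H:6]1[N:1]2C(=O)CC[N:2]2[CH2:7][CH2:8]1`. On the left I see a five-membered ring. N1 carries the formal minus charge and sits next to the carbonyl carbon. N2 is its ring neighbour and carries the formal plus charge. N2 also holds the methylene carbon C7 by a double bond, outside the ring. On the right I see a chain with two terminal double bonds. Only one of them reacts. C6 bears the allyl group. C8 is a bare methylene end.

Now I list what has to change. C7-C8 forms. N1-C6 forms. C7-N2 drops to a single bond. C8-C6 drops to a single bond. The product as drawn holds two fused five-membered rings.

As drawn, from left to right, this step is a 1,3-dipolar cycloaddition of an azomethine imine to an alkene.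

How high is the climb? The forecaster reasoned that the dipole had no strong activation beyond the acyl group on N1. It thought the alkene was unactivated and the frontier-orbital gap moderate. Such a pair should face a barrier typical of an amide-stabilised dipole and an unactivated olefin. And the energy of the whole step? The forecaster argued that the step would trade one carbon-carbon pi bond and the dipole's carbon-nitrogen pi system for two new single bonds. Loss of the dipole's stabilisation should temper the energy released, but the step should still run downhill.

Now I commit to a convention. What follows is electronic energy at ωB97M-V/def2-TZVP on geometries from B3LYP-D3(BJ)/def2-SVP in the gas phase, with each barrier counted from the separated molecules, wherever nothing else is named. The calculation gives an 8.0 kcal/mol barrier at ωB97M-V/def2-TZVP//B3LYP-D3(BJ)/def2-SVP in the gas phase, in electronic energy, above the separated molecules. The blind forecast of 16.0 kcal/mol for the barrier in electronic energy above the separated molecules at ωB97M-V/def2-TZVP//B3LYP-D3(BJ)/def2-SVP in the gas phase lies 8.0 kcal/mol over the calculated value.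

From where do I count? I move the zero to the complex of the two partners. That count gives a 13.7 kcal/mol barrier at ωB97M-V/def2-TZVP//B3LYP-D3(BJ)/def2-SVP in the gas phase, in electronic energy, above the complex of the two partners. I check the gap between the two zeros on the geometry's own level. Counted from the complex of the two partners the barrier in electronic energy at B3LYP-D3(BJ)/def2-SVP in the gas phase is 7.2 kcal/mol higher than counted from the separated molecules. Keep basis-set superposition in mind: with a double-zeta basis, partners that sit close use each other's basis functions, so the complex and the saddle point both come out a few kcal/mol too low relative to the separated molecules.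

Next I keep the structures and change the method. On the geometries optimised at B3LYP-D3(BJ)/def2-SVP, the saddle point's and those of the minima on both sides, the barrier in electronic energy above the separated molecules in the gas phase comes to 3.1 kcal/mol at B3LYP-D3(BJ)/def2-SVP, 7.7 kcal/mol at B3LYP-D3(BJ)/def2-TZVP, 5.6 kcal/mol at PBE0-D3(BJ)/def2-TZVP, 5.0 kcal/mol at ωB97X-D/def2-SVP and 8.0 kcal/mol at ωB97M-V/def2-TZVP. I take the shifts one at a time. Keeping the functional, set against B3LYP-D3(BJ)/def2-SVP, B3LYP-D3(BJ)/def2-TZVP//B3LYP-D3(BJ)/def2-SVP raises the barrier, counted from the separated molecules, by 4.6 kcal/mol; both barriers are in electronic energy in the gas phase. Changing functional and basis, set against B3LYP-D3(BJ)/def2-SVP, PBE0-D3(BJ)/def2-TZVP//B3LYP-D3(BJ)/def2-SVP raises the barrier, counted from the separated molecules, by 2.5 kcal/mol; both barriers are in electronic energy in the gas phase. Changing the functional alone, set against B3LYP-D3(BJ)/def2-SVP, ωB97X-D/def2-SVP//B3LYP-D3(BJ)/def2-SVP raises the barrier, counted from the separated molecules, by 1.9 kcal/mol; both barriers are in electronic energy in the gas phase.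

Last I swap the medium. Going from the gas phase to a conductor-like polarizable continuum model of acetonitrile at B3LYP-D3(BJ)/def2-SVP, in electronic energy, raises the barrier, counted from the separated molecules, by 4.0 kcal/mol. With the second model of that solvent, going from the gas phase to the SMD (solvation model based on density) continuum model of acetonitrile at B3LYP-D3(BJ)/def2-SVP, in electronic energy, raises the barrier, counted from the separated molecules, by 3.2 kcal/mol. For the other solvent, going from the gas phase to a conductor-like polarizable continuum model of toluene at B3LYP-D3(BJ)/def2-SVP, in electronic energy, raises the barrier, counted from the separated molecules, by 2.1 kcal/mol. Its second model adds one more entry: going from the gas phase to the SMD (solvation model based on density) continuum model of toluene at B3LYP-D3(BJ)/def2-SVP, in electronic energy, raises the barrier, counted from the separated molecules, by 1.6 kcal/mol.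

Where does the step lead? The path shows a -40.6 kcal/mol reaction energy at ωB97M-V/def2-TZVP//B3LYP-D3(BJ)/def2-SVP in the gas phase, in electronic energy, between the minima at the two ends of the path. I also note a -37.0 kcal/mol reaction energy at B3LYP-D3(BJ)/def2-SVP in the gas phase, in electronic energy, between the minima at the two ends of the path. I finish with a -47.2 kcal/mol reaction energy at ωB97M-V/def2-TZVP//B3LYP-D3(BJ)/def2-SVP in the gas phase, in electronic energy, between the separate, relaxed molecules of the two sides. The blind forecast of -33.0 kcal/mol for the reaction energy in electronic energy between the separate, relaxed molecules of the two sides at ωB97M-V/def2-TZVP//B3LYP-D3(BJ)/def2-SVP in the gas phase lies 14.2 kcal/mol over the calculated value.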